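In `CC[S@+:5]([CH2:6][CH3:8])[CH-:3]c1ccncc1>>[CH2:8]=[CH2:6].CC[S:5][CH2:3]c1ccncc1`, the bond to be made is H8-C3, and the bonds to be broken are H8-C8 and C6-S5. As drawn, from left to right, this step is an alpha',beta elimination of a free sulfonium ylide over five centres, the ylide carbon taking the beta hydrogen, giving an alkene and a sulfide. The reactant, `CC[S+:5]([CH-:3]c1ccncc1)[CH2:6][CH3:8]`, is neutral overall and has two formal charges on adjacent atoms: S5 carries the positive charge and C3 the negative one. Three carbons are bonded to S5: C3, C6 and the methylene carbon of a second ethyl group. C6 and C8 make up the ethyl group that reacts, with C6 as its methylene carbon and C8 as its methyl carbon, which bears H8 and two further hydrogens. C3 bears one hydrogen and a pyridine ring, a six-membered ring with one nitrogen, attached through the ring carbon opposite that nitrogen. The product side has two neutral molecules. One is ethene, `[CH2:8]=[CH2:6]`, built from C6 and C8. C8-C6 rises to a double bond. The other, `CC[S:5][CH2:3]c1ccncc1`, is a sulfide in which S5 has no formal charge and is bonded to the second ethyl group and to C3. In this sulfide, C3 is a methylene carbon carrying the former H8 and its original hydrogen, and it stands between S5 and the pyridine ring. One set of geometries, optimised at B3LYP-D3(BJ)/def2-SVP, serves both levels; the comparison is of electronic energies in the gas phase; reaction energies are differences between the separate, relaxed molecules of the two sides. From B3LYP-D3(BJ)/def2-SVP to ωB97M-V/def2-TZVP this step's reaction energy goes from -16.6 kcal/mol to -16.3 kcal/mol: the reaction energy shifts by +0.3 kcal/mol. Within the class, over 50 counted steps, the shift has a median of +3.0 kcal/mol, eight of ten from +0.4 kcal/mol to +4.4 kcal/mol; this step is among those counted and lies under that span. For a further step of this class, its reaction energy at B3LYP-D3(BJ)/def2-SVP plus 3.0 kcal/mol stands for the one at ωB97M-V/def2-TZVP, give or take 2.6 kcal/mol, that span's farthest reach from its median; the margin is on the shift between the two levels alone, not on how accurate either level is. Worked on this step, -16.6 kcal/mol plus 3.0 kcal/mol makes -13.6 kcal/mol, where ωB97M-V/def2-TZVP gives -16.3 kcal/mol, a gap of 2.7 kcal/mol, outside the margin.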